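Which groups sit on the reacting atoms in `C=CC[N+:6](=[CH2:2])[O-:3].C[C:4]([N+](=O)[O-])=[CH2:8]>>C=CC[N:6]1[CH2:2][C@@:4](C)([N+](=O)[O-])[CH2:8][O:3]1`? In `C=CC[N+:6](=[CH2:2])[O-:3]` the nitrogen N6 carries an allyl group, a double bond to the methylene carbon C2 and a single bond to the oxygen O3. N6 bears a formal positive charge and O3 a formal negative one. In `[CH2:8]=[C:4](C)[N+](=O)[O-]` the double bond runs between C4 and C8. C4 carries a methyl group and a nitro group, and C8 is a bare methylene end with two hydrogens.

Which atoms meet? The drawn product joins C2 to C4 and O3 to C8. The methylene carbon of the one molecule thus meets the substituted carbon of the other, and the oxygen meets the bare methylene end.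

What becomes of the bonds? C2-C4 forms and O3-C8 forms in the same step. C2-N6 drops to a single bond, and C4-C8 drops to a single bond. N6 and O3 stay joined. The allyl double bond stands as drawn on both sides, and the nitro group stays on C4.

What does the product look like? In `C=CC[N:6]1[CH2:2][C@@:4](C)([N+](=O)[O-])[CH2:8][O:3]1` a ring of five atoms runs N6, C2, C4, C8, O3 and back to N6. C4 bears the methyl and nitro groups and is flanked by the two ring methylene groups C2 and C8, which makes it a stereocentre in the drawn product. N6 keeps the allyl group, and neither N6 nor O3 carries a formal charge there.

What shape has the saddle point? The transition state is exo, and at it the reacting atoms form a ring of five atoms.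

How high is the barrier of this step?

No structure was relaxed in a solvent: each number there rests on single points at the gas-phase geometries and is set against the gas phase; energies are electronic, at B3LYP-D3(BJ)/def2-SVP, the barrier counted from the complex of the two partners; 0.5 kcal/mol or less counts as about the same. The calculation gives this step a barrier of 10.6 kcal/mol in the gas phase. In acetonitrile the conductor-like model lowers the barrier by 0.1 kcal/mol and SMD lowers it by 0.5 kcal/mol: both count as about the same as in the gas phase. In toluene the conductor-like model leaves the barrier unchanged to the tenth of a kcal/mol and SMD leaves it unchanged to the tenth of a kcal/mol: both count as about the same as in the gas phase. Between the two solvents in the conductor-like model the barrier differs by 0.1 kcal/mol, which counts as about the same.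

By charge is meant the IAO charge. The labelled atoms are C2, O3, C4, C8 and N6 of the drawn structures: C2-C4 forms, O3-C8 forms, C2-N6 drops to a single bond and C4-C8 drops to a single bond. The labelled atoms bear 0.40 e less charge, whatever its sign, at the transition state than at the reactant end of the path. Take 100 steps computed alike whose labelled atoms bear over 0.10 e less charge, signs aside, at the transition state: acetonitrile in the conductor-like model lowers the barrier in 31 of them, leaves it about the same in 36 and raises it in 33; this step is among the 36 with about the same barrier; in SMD acetonitrile leaves this step's barrier about the same.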